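This case starts from two separate molecules, and at the reactant end of the path each has the bonds drawn for it. The step as drawn is `C[c:1]1nc[cH:8][n:6][n:2]1.Cl[C:3]#[CH:9]>>C[c:1]1nc[cH:8][c:3](Cl)[cH:9]1.[N:6]#[N:2]`. One partner is a six-membered ring with three nitrogen atoms, among them the adjacent pair N2 and N6, and with a methyl group on C1. N2 is bonded to C1, N6 is bonded to C8, and C1 and C8 stand across the ring from one another. The other partner is an alkyne of two carbons, with chlorine on C3 and hydrogen on C9.

Reading across the arrow, C1-C9 forms, C8-C3 forms, C1-N2 breaks and N6-C8 breaks. N2 and N6 leave the ring as dinitrogen. The ring that remains is again six-membered, with one nitrogen atom and with chlorine on C3. The step drawn here, read from left to right, is a Diels-Alder reaction of a triazine or pyridazine with an alkyne in which dinitrogen leaves in the same kinetic step. From the saddle point the path followed at this level leads down to the aromatic ring and dinitrogen and passes the bicyclic adduct's geometry without stopping at a minimum.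

For the account of the path, here the level is B3LYP-D3(BJ)/def2-SVP in the gas phase, energies are told in electronic energy and a barrier is measured from the complex of the two partners, save where something else is named. For the bonds, the charges are IAO charges and the bond orders are of Wiberg's kind, in the IAO basis.

Two matters stay open for a reader of these structures: the place of the transition state, and the order in which the four bonds change. Where on the way does the transition state lie? The transition state is reached at 16% of the stretch of the path in which the bonds change. At that saddle point the distances to read are those between C1 and C9 and between C8 and C3, beside C1-N2 and N6-C8: the point at 16% of the stretch of the path in which the bonds change has an electronic energy at B3LYP-D3(BJ)/def2-SVP in the gas phase of 26.3 kcal/mol above the complex of the two partners, with 2.19 Å for C1-C9 (bond order 0.33), 2.20 Å for C8-C3 (0.32), 1.39 Å for C1-N2 (1.21), 1.38 Å for N6-C8 (1.27). How much of the whole change in bond order has been made at this saddle point? The four forming and breaking bonds have made 19% of their change in bond order at the transition state, on average: by that measure (under 40% early, over 60% late) it is early; where it lies on the way, in per cent of the stretch, is another measure.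

How high does the path stand there? The climb comes out as a barrier of 26.3 kcal/mol in electronic energy above the complex of the two partners at B3LYP-D3(BJ)/def2-SVP in the gas phase. Beside it stands a barrier of 28.5 kcal/mol in electronic energy above the complex of the two partners at ωB97M-V/def2-TZVP//B3LYP-D3(BJ)/def2-SVP in the gas phase.

Do the two forming bonds change as a pair, or one after the other? Along the path C8-C3 and C1-C9 change together. What is the standing of these two bonds at the saddle point? C1-C9 and C8-C3 are about equally far along at the transition state. And the two breaking bonds, at that same place? C1-N2 and N6-C8 are about equally far along at the transition state. How do the bonds that form stand to those that break along the path? Along the path C1-N2 lags behind C1-C9, and along the path N6-C8 lags behind C8-C3. At what place in the stretch does each bond reach the middle of its change? C1-C9 is half changed at 30% of the stretch of the path in which the bonds change, and C1-N2 is half changed at 65% of that stretch. In the same way, C8-C3 is half changed at 30% of that stretch, and N6-C8 is half changed at 65% of that stretch. The path runs in two stages through a single transition state, with no minimum between them.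

The bonds to read next are C1-N2 and N6-C8, beside C1-C9 and C8-C3: the point at 98% of the stretch of the path in which the bonds change has an electronic energy at B3LYP-D3(BJ)/def2-SVP in the gas phase of 72.1 kcal/mol below the complex of the two partners, with 1.42 Å for C1-C9 (bond order 1.31), 1.40 Å for C8-C3 (1.33), 2.27 Å for C1-N2 (0.09), 2.31 Å for N6-C8 (0.09). At 98% of that stretch the path is not yet at its end: the energy there lies 31.1 kcal/mol above the minimum at the product end of the path. The calculation gives a reaction energy of -103.2 kcal/mol in electronic energy between the minima at the two ends of the path at B3LYP-D3(BJ)/def2-SVP in the gas phase.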